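Question: for the addition of `[CH2:4]=[N+:1]=[N-:6]` to `[CH2:7]=[C:8](C)[Si](C)(C)C`, how does the computed barrier differ among the levels applied to one set of optimised structures?

Answer. At the saddle point the reacting atoms C4, N1, N6, C8 and C7 form a ring of five atoms. The drawn structures tell how this ring comes about. In `[CH2:4]=[N+:1]=[N-:6]` the methylene carbon C4 is joined to N1, which bears the positive formal charge, and N1 is joined to the terminal N6, which bears the negative one. In `C[Si](C)(C)[C:8](C)=[CH2:7]` the methylene carbon C7 is doubly bonded to C8, and C8 carries a methyl group and the trimethylsilyl group. Two bonds form: C4-C7 forms between the two methylene carbons, and N6-C8 forms between the terminal nitrogen and the substituted carbon. Within the partners, C4-N1 drops to a single bond and C7-C8 drops to a single bond. The product is `C[Si](C)(C)[C@:8]1(C)[N:6]=[N:1][CH2:4][CH2:7]1`, in which both formal charges are gone and C8 has become a stereocentre.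

The saddle point and the minima on both sides were optimised at B3LYP-D3(BJ)/def2-SVP in the gas phase; every other level is a single point on those geometries. What is open can be put as questions. How high is the barrier at the level of the geometries? What does each further level give for it? How far does each of these stand from the value of the geometries' own level, and in which direction? What does the dispersion term contribute?

A convention for the energies comes before any value: the level is B3LYP-D3(BJ)/def2-SVP in the gas phase and the energies are given in electronic energy, unless something else is named; a barrier is counted from the separated molecules.

For the climb from the two reactants to the saddle point, the optimisation level yields a 10.3 kcal/mol barrier in electronic energy above the separated molecules at B3LYP-D3(BJ)/def2-SVP in the gas phase. On the same geometries, the calculation then finds an 18.1 kcal/mol barrier in electronic energy above the separated molecules at B3LYP/def2-SVP//B3LYP-D3(BJ)/def2-SVP in the gas phase. The next level in the series returns a 17.0 kcal/mol barrier in electronic energy above the separated molecules at B3LYP/6-31G(d)//B3LYP-D3(BJ)/def2-SVP in the gas phase. The remaining level assigns this step a 9.8 kcal/mol barrier in electronic energy above the separated molecules at PBE0-D3(BJ)/def2-SVP//B3LYP-D3(BJ)/def2-SVP in the gas phase.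

Now the shifts against the geometries' own level, in the same order. As for the dispersion term, at B3LYP-D3(BJ)/def2-SVP, in electronic energy, the D3(BJ) dispersion term lowers the barrier, counted from the separated molecules, by 7.8 kcal/mol. In electronic energy in the gas phase, the change from B3LYP-D3(BJ)/def2-SVP to B3LYP/6-31G(d)//B3LYP-D3(BJ)/def2-SVP raises the barrier, counted from the separated molecules, by 6.6 kcal/mol. In electronic energy in the gas phase, the change from B3LYP-D3(BJ)/def2-SVP to PBE0-D3(BJ)/def2-SVP//B3LYP-D3(BJ)/def2-SVP moves the barrier, counted from the separated molecules, by 0.6 kcal/mol, which counts as about the same.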